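`C=[CH:2][CH:8](N)[CH2:3][NH:1]C`

As drawn, the reacting atoms carry an amino group on C8, a terminal methylene carbon on C2 and a methyl group on N1: `C=[CH:2][CH:8](N)[CH2:3][NH:1]C>>N[CH:8]=[CH2:3].C=[CH:2][NH:1]C`. Sorted by what happens to the bonds, this step stands with steps that start from one molecule, from two public data sets, recomputed alike, in which likewise a carbon-nitrogen bond forms, a carbon-carbon bond breaks, a carbon-nitrogen bond breaks and a carbon-carbon single bond becomes a double bond. The sorting looks at the changing bonds and at which of them share an atom, at nothing beyond in the molecule; the members hold up to 10 non-hydrogen atoms. The reactant is one open chain of four carbons that ends in a nitrogen: a terminal methylene carbon is double-bonded to C2, C2 is bonded to C8, C8 to C3, and C3 to N1. C8 carries one hydrogen beside its amino group, C3 is a methylene carbon, and N1 is a secondary amine nitrogen with one hydrogen. N1 and C2 stand three bonds apart along this chain. Two bonds break, C8-C2 and C3-N1, and one bond forms, N1-C2. The reacting atoms N1, C2, C8 and C3 make up a ring of four atoms at the saddle point. C8-C3 rises to a double bond, and the fragment that results is one product, in which C8 bears the amino group and C3 is a methylene end. The new bond N1-C2 makes the other product, in which the vinyl carbon C2 bears N1 in place of C8. Geometries from B3LYP-D3(BJ)/def2-SVP; on them electronic energies in the gas phase, barriers from the minimum at the reactant end of the path. This step's barrier is 75.1 kcal/mol at B3LYP-D3(BJ)/def2-SVP and 79.2 kcal/mol at ωB97M-V/def2-TZVP: it moves by +4.1 kcal/mol. Among the 419 steps of its class computed alike the median move is +3.8 kcal/mol; between +0.7 kcal/mol and +7.7 kcal/mol lie eight of ten: this step lies inside that span. A median move of +3.8 kcal/mol is less than the scatter around it: the allowance counts for more than the median; for a next step of this class computed alike, add the class's median to its barrier at B3LYP-D3(BJ)/def2-SVP and allow 3.9 kcal/mol either way for the barrier at ωB97M-V/def2-TZVP: in the class itself that held for eight of ten or more of the steps. Left as it stands, this step's 75.1 kcal/mol at B3LYP-D3(BJ)/def2-SVP lies 4.1 kcal/mol from its barrier at ωB97M-V/def2-TZVP; adding the median gives 78.9 kcal/mol and leaves 0.3 kcal/mol: within the allowance. This step is one of the 419 steps counted.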